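Reacting atoms and what sits on them, read off `C[B:3](C)[O:5][C:6](C#N)=[CH2:2].[CH2:4]=[O:8]>>C[B:3](C)[O:8][CH2:4][CH2:2][C:6](C#N)=[O:5]`: C6 carries the cyano group and O5, C2 is a bare methylene end, B3 holds two methyl groups besides O5, and C4 has just its two hydrogens beside O8.

As drawn, from left to right, this step is an aldol addition of a boron enolate to an aldehyde over a ring of six in which boron passes from the enolate's oxygen to the aldehyde's.

Left side, two molecules. One is the boron enolate `[CH2:2]=[C:6](C#N)[O:5][B:3](C)C`, with a double bond between C2 and C6, and with O5 as the link between C6 and B3. The other is formaldehyde, `[CH2:4]=[O:8]`, whose O8-C4 is a double bond. Right side, one molecule: `C[B:3](C)[O:8][CH2:4][CH2:2][C:6](=[O:5])C#N`, an open chain running from B3 through O8, C4 and C2 to C6, the carbonyl carbon of an acyl cyanide. Its carbon backbone goes C4, C2, C6 and on into the cyano group.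

New on the product side are C2-C4 and B3-O8. Gone is O5-B3. C6-O5 rises to a double bond, C2-C6 drops to a single bond, and O8-C4 drops to a single bond. In the product, O8 sits between B3 and C4, and O5 is a terminal oxygen on C6.

One set of geometries, optimised at B3LYP-D3(BJ)/def2-SVP, serves both levels; the energies are electronic, in the gas phase; reaction energies are differences between the separate, relaxed molecules of the two sides.

This step's reaction energy is -28.5 kcal/mol at B3LYP/def2-SVP and -31.4 kcal/mol at B3LYP-D3(BJ)/def2-SVP; that is a shift of -2.9 kcal/mol.

For this class (54 counted steps), the shift has a median of -5.6 kcal/mol, eight of ten from -7.0 kcal/mol to -2.9 kcal/mol; among those counted, this step lies at the upper end of that span.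

As to a further step of the class, take 5.6 kcal/mol off the value at B3LYP/def2-SVP, and the result estimates that step's reaction energy at B3LYP-D3(BJ)/def2-SVP, usually to within 2.7 kcal/mol, as far as that span reaches from the median; it is the shift's spread that the margin measures: how near either level comes to the true value is another matter.

For this step the rule yields -28.5 kcal/mol less 5.6 kcal/mol, that is -34.1 kcal/mol; the calculation at B3LYP-D3(BJ)/def2-SVP has -31.4 kcal/mol; the two values lie 2.7 kcal/mol apart, inside the margin.

How often such an estimate holds was counted on some computed cases of the class; for further cases it may hold less often.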